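Study notes, reading outward from the drawing: `CC(C)[C:10]#[N+:7][CH-:9][C:6]1=[C:8]([CH3:3])CCC1>>CC(C)/[CH:10]=[N:7]/[CH:9]=[C:6]1/CCC[C:8]1=[CH2:3]`. The ring has five members and one double bond. On the left side that double bond joins C6 and C8, two neighbouring ring atoms. C8 carries the methyl carbon C3, and H3 is one of the three hydrogens on C3. C6 carries C9, a carbon with one hydrogen and the formal negative charge. C9 is bonded to N7, which holds the formal positive charge. N7 is triple-bonded to C10, and C10 carries the isopropyl group and no hydrogen. On the right side the former H3 sits on C10.

The step drawn here, read from left to right, is a [1,6] shift of hydrogen from a methyl group, cis to the dipole on the far carbon of the vinyl group, to the nitrile carbon of a C-vinyl nitrile ylide, giving a 2-azatriene.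

Comparing the two sides atom by atom: H3-C3 breaks and H3-C10 forms. C3-C8 rises to a double bond, C6-C9 rises to a double bond, and C8-C6 drops to a single bond. Counting along the chain C3, C8, C6, C9, N7, C10 gives six atoms, so H3 lands at the opposite end of that chain. In the drawn right side, the ring carries two double bonds outside it, on C6 and on C8, with C3 as a methylene end, and C10 is doubly bonded to N7.

The drawing stops there. The place and the height of the top of the path have to come from the calculation.

Conventions for these notes: the level is B3LYP-D3(BJ)/def2-SVP in the gas phase, the energies are given in electronic energy and a barrier is counted from the minimum at the reactant end of the path, unless something else is named. Also, by bond order is meant the Wiberg bond order in the IAO basis, by charge the IAO charge. The path runs in one stage.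

Now the two bonds at H3: at 24% of the stretch of the path in which the bonds change, the electronic energy at B3LYP-D3(BJ)/def2-SVP in the gas phase is 7.2 kcal/mol above the minimum at the reactant end of the path, with H3-C10 at 1.92 Å (bond order 0.08), H3-C3 at 1.12 Å (0.86).

Where does the transition state lie? The transition state is reached at 61% of the stretch of the path in which the bonds change. And how much of the bond change is done there? The two forming and breaking bonds have made 46% of their change in bond order at the transition state, on average: by that measure (under 40% early, over 60% late) it is central; where it lies on the way, in per cent of the stretch, is another measure. How high does the path stand at that point? The transition state carries a 13.3 kcal/mol barrier above the minimum at the reactant end of the path, in electronic energy at B3LYP-D3(BJ)/def2-SVP in the gas phase. Beside it stands a 15.9 kcal/mol barrier above the minimum at the reactant end of the path, in electronic energy at ωB97M-V/def2-TZVP//B3LYP-D3(BJ)/def2-SVP in the gas phase.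

Back to H3-C10 and H3-C3 once more: at 74% of the stretch of the path in which the bonds change, the electronic energy at B3LYP-D3(BJ)/def2-SVP in the gas phase is 8.0 kcal/mol above the minimum at the reactant end of the path, with H3-C10 at 1.17 Å (bond order 0.72), H3-C3 at 1.61 Å (0.20). The path goes on beyond the point at 74% of that stretch: the energy there is still 30.3 kcal/mol above the minimum at the product end of the path. The whole step comes with a -22.3 kcal/mol reaction energy between the minima at the two ends of the path, in electronic energy at B3LYP-D3(BJ)/def2-SVP in the gas phase.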